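Start with the groups around the reacting atoms. In `C/[N+:3]([CH2-:2])=[CH:5]/[C:6](C)=O` the carbon C5 carries an acetyl group, the nitrogen N3 carries a methyl group, and C2 is a methylene end. In `C/[CH:4]=[CH:1]\OC(F)(F)F` the carbon C1 carries the trifluoromethoxy group and its neighbour C4 carries a methyl group. The full change as drawn is `C/[N+:3]([CH2-:2])=[CH:5]/[C:6](C)=O.C/[CH:4]=[CH:1]\OC(F)(F)F>>C[N:3]1[CH2:2][C@@H:4](C)[C@@H:1](OC(F)(F)F)[C@H:5]1[C:6](C)=O`.

As drawn, from left to right, this step is a 1,3-dipolar cycloaddition of an azomethine ylide to an alkene.

Two bonds form, C5-C1 and C2-C4, so a five-membered ring closes through N3. The C1-C4 and N3-C5 bonds each drop to a single bond. The saddle point for this joining, of exo shape and with the acetyl carbonyl s-cis to the N3-C5 double bond, was optimised at B3LYP-D3(BJ)/def2-SVP, as were the minima on both sides. Every other level here is a single point on those geometries.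

Anyone planning this reaction wants a figure for the barrier, and a barrier always belongs to some level. How high is it at each level? How far does each figure sit from the one at the geometry's own level? And what happens to the reaction energy?

Energies are given in electronic energy at B3LYP-D3(BJ)/def2-SVP in the gas phase and a barrier is counted from the separated molecules, unless something else is named. The starting figure for this step is a 2.5 kcal/mol barrier at B3LYP-D3(BJ)/def2-SVP in the gas phase, in electronic energy, above the separated molecules. The first single-point level puts the step at a 7.9 kcal/mol barrier at M06-2X/def2-TZVP//B3LYP-D3(BJ)/def2-SVP in the gas phase, in electronic energy, above the separated molecules. The second gives a 5.9 kcal/mol barrier at PBE0-D3(BJ)/def2-TZVP//B3LYP-D3(BJ)/def2-SVP in the gas phase, in electronic energy, above the separated molecules. The third single-point level gives a 4.6 kcal/mol barrier at ωB97X-D/def2-SVP//B3LYP-D3(BJ)/def2-SVP in the gas phase, in electronic energy, above the separated molecules.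

Now the other end of the step, the finished ring against the two starting molecules. The geometry's own level gives a -50.1 kcal/mol reaction energy at B3LYP-D3(BJ)/def2-SVP in the gas phase, in electronic energy, between the separate, relaxed molecules of the two sides. The first single-point level gives a -51.2 kcal/mol reaction energy at M06-2X/def2-TZVP//B3LYP-D3(BJ)/def2-SVP in the gas phase, in electronic energy, between the separate, relaxed molecules of the two sides. The second comes to a -52.5 kcal/mol reaction energy at PBE0-D3(BJ)/def2-TZVP//B3LYP-D3(BJ)/def2-SVP in the gas phase, in electronic energy, between the separate, relaxed molecules of the two sides. The third comes to a -60.3 kcal/mol reaction energy at ωB97X-D/def2-SVP//B3LYP-D3(BJ)/def2-SVP in the gas phase, in electronic energy, between the separate, relaxed molecules of the two sides.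

What separates each single-point barrier from the starting figure? Taking the levels in the same order, going from B3LYP-D3(BJ)/def2-SVP to M06-2X/def2-TZVP//B3LYP-D3(BJ)/def2-SVP, in electronic energy in the gas phase, raises the barrier, counted from the separated molecules, by 5.4 kcal/mol. Next, going from B3LYP-D3(BJ)/def2-SVP to PBE0-D3(BJ)/def2-TZVP//B3LYP-D3(BJ)/def2-SVP, in electronic energy in the gas phase, raises the barrier, counted from the separated molecules, by 3.4 kcal/mol. Last, going from B3LYP-D3(BJ)/def2-SVP to ωB97X-D/def2-SVP//B3LYP-D3(BJ)/def2-SVP, in electronic energy in the gas phase, raises the barrier, counted from the separated molecules, by 2.1 kcal/mol.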